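`Fc1c(F)c(F)c([N:3]=[N+:9]=[N-:5])c(F)c1F.C=CC(=O)[CH:7]=[CH2:1]`

The ring in which the bonds change has five atoms: N3, N9 and N5 of the azide, and C7 and C1 of the alkene. Let us put the whole step on the board: `Fc1c(F)c(F)c([N:3]=[N+:9]=[N-:5])c(F)c1F.C=CC(=O)[CH:7]=[CH2:1]>>C=CC(=O)[C@H:7]1[N:3](c2c(F)c(F)c(F)c(F)c2F)[N:9]=[N:5][CH2:1]1`. As drawn, from left to right, this step is a 1,3-dipolar cycloaddition of an azide to an alkene.

Let us read the drawing slowly. N3 carries the aromatic ring with its five fluorines, and N5 is the open end of the azide. C1 is a methylene end, and C7 bears the carbonyl group, whose other side has a second vinyl group that stays as drawn. Two bonds form, N3-C7 and N5-C1. N3-N9 drops to a single bond, and so does C7-C1. The saddle point in the calculation is s-cis: the non-reacting carbonyl group on C7 has its oxygen on the same side of its bond to C7 as the double bond C7-C1.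

How high does that saddle point stand? And when one of us says "the barrier", which number is meant?

We need a convention on the board. Here the level is ωB97M-V/def2-TZVP//B3LYP-D3(BJ)/def2-SVP in the gas phase, energies are told in electronic energy and a barrier is measured from the separated molecules, save where something else is named. On that footing the step has a barrier of 13.3 kcal/mol above the separated molecules, in electronic energy at ωB97M-V/def2-TZVP//B3LYP-D3(BJ)/def2-SVP in the gas phase.

Now we walk through the kinds of energy. Next to it stands a barrier of 14.8 kcal/mol above the separated molecules, in electronic energy with zero-point energy at ωB97M-V/def2-TZVP//B3LYP-D3(BJ)/def2-SVP in the gas phase. Then we write down a barrier of 14.1 kcal/mol above the separated molecules, in enthalpy at ωB97M-V/def2-TZVP//B3LYP-D3(BJ)/def2-SVP in the gas phase. The free energy brings a barrier of 27.6 kcal/mol above the separated molecules, in free energy (harmonic, 1 atm) at ωB97M-V/def2-TZVP//B3LYP-D3(BJ)/def2-SVP in the gas phase. With the low modes treated differently, we have a barrier of 28.8 kcal/mol above the separated molecules, in free energy (low modes after Grimme, 1 atm) at ωB97M-V/def2-TZVP//B3LYP-D3(BJ)/def2-SVP in the gas phase.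

The standard state of a free energy for dissolved molecules fixes their concentration, in place of a fixed gas pressure. On that count the board shows a barrier of 25.7 kcal/mol above the separated molecules, in free energy (harmonic, 1 M) at ωB97M-V/def2-TZVP//B3LYP-D3(BJ)/def2-SVP in the gas phase. Its partner with the other treatment of low modes is a barrier of 26.9 kcal/mol above the separated molecules, in free energy (low modes after Grimme, 1 M) at ωB97M-V/def2-TZVP//B3LYP-D3(BJ)/def2-SVP in the gas phase. Seen from the level of the geometry, going from electronic energy to free energy (harmonic, 1 M) at B3LYP-D3(BJ)/def2-SVP in the gas phase raises the barrier, counted from the separated molecules, by 12.4 kcal/mol.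

Now we keep the structures as they are and change the method. Level after level on the same structures (the saddle point and the minima on both sides, from B3LYP-D3(BJ)/def2-SVP), the barrier in electronic energy above the separated molecules in the gas phase reads 6.9 kcal/mol at B3LYP-D3(BJ)/def2-SVP, 15.6 kcal/mol at B3LYP/6-31G(d), 10.1 kcal/mol at PBE0-D3(BJ)/def2-TZVP and 13.3 kcal/mol at ωB97M-V/def2-TZVP. How far does each single-point method stand from the reference? With B3LYP-D3(BJ)/def2-SVP as the reference, B3LYP/6-31G(d)//B3LYP-D3(BJ)/def2-SVP gives a barrier, counted from the separated molecules, that is 8.7 kcal/mol higher, in electronic energy in the gas phase. For the second method, with B3LYP-D3(BJ)/def2-SVP as the reference, PBE0-D3(BJ)/def2-TZVP//B3LYP-D3(BJ)/def2-SVP gives a barrier, counted from the separated molecules, that is 3.2 kcal/mol higher, in electronic energy in the gas phase.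

Where does the step lead? The path has a -15.4 kcal/mol reaction energy between the minima at the two ends of the path, in electronic energy at B3LYP-D3(BJ)/def2-SVP in the gas phase. The path also has a -20.2 kcal/mol reaction energy between the minima at the two ends of the path, in electronic energy at ωB97M-V/def2-TZVP//B3LYP-D3(BJ)/def2-SVP in the gas phase.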